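Notes to self on `C[c:5]1[n:2][cH:8][n:6]([CH3:3])[cH:1]1>>C[C:5]1=[N:2][CH:8]=[N:6][C@@H:1]1[CH3:3]`. The forecaster thought at once of a methyl shift between neighbouring ring atoms. What the drawn structures show is plain enough. In the reactant `C[c:5]1[cH:1][n:6]([CH3:3])[cH:8][n:2]1` the methyl carbon C3 is bonded to the ring nitrogen N6, and C1 is the ring carbon next to N6, bearing one hydrogen. In the product `C[C:5]1=[N:2][CH:8]=[N:6][C@@H:1]1[CH3:3]` the methyl group is bonded to C1, which has four single bonds there, and N6 has a double bond to C8. So C3-N6 breaks and C3-C1 forms, and the three reacting atoms C3, N6 and C1 make up a three-membered ring at the saddle point.

Now the reasoning from the structures alone. The forecaster pictured the methyl group bridging N6 and C1 at the transition state. It reasoned that the migrating carbon has only one orbital to share between the two ring atoms. It reasoned, probably mistakenly, that nothing in a neutral closed-shell molecule assists such a shift, with no cation and no lone-pair acceptor at hand; in fact the ring's π system can take part, making this a thermally allowed sigmatropic shift. The forecaster argued that the ring would have to give up its cyclic delocalisation while the new bond was still poorly developed. On those reasons the barrier was expected to be very high. For the geometry, the forecaster expected both partial bonds to be long and of similar length. C3-C1 should be the somewhat longer of the two, the forecaster reasoned, since carbon is larger than nitrogen and since the new bond would be the less developed one. The forecaster judged that a bridged arrangement with both bonds roughly half changed would make the transition state central.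

Then the calculation, provenance up front.

The data set of Grambow, Pattanaik and Green gives the saddle point and the energies at ωB97X-D3/def2-TZVP: electronic energies in the gas phase, each side as the set optimised it. Ours, at B3LYP-D3(BJ)/def2-SVP on the set's geometries, are the bond orders (Wiberg, IAO basis), the IAO charges and any energy named at that level. The set checked that the motion of the imaginary mode fits the bonds that change, and it reports no path followed down from the saddle point.

Geometry of the triangle comes next in these notes. The reference values for the two bonds are C3-N6 measuring 1.44 Å in the reactant and C3-C1 measuring 1.52 Å in the product. The saddle point shows lengths of 1.93 Å for C3-C1 and 1.87 Å for C3-N6 at the transition state. In bond orders the calculation gives C3-C1 with a bond order of 0.44 and C3-N6 with a bond order of 0.47. On how far each has come: C3-C1 has made 45% of its change in bond order, and C3-N6 has made 53% of its change in bond order. Pooled, on average the two forming and breaking bonds stand at 49% of their change in bond order.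

The ring bonds deserve a line too. Around the ring the calculation gives N6-C8 with a bond order of 1.38, C5-C1 with a bond order of 1.35 and N2-C5 with a bond order of 1.41. The remaining one outside the triangle is C8-N2 with a bond order of 1.44.

Charges on the three reacting atoms, for later reference. The calculation puts -0.29 e on C3 in the reactant and -0.26 e on C3 at the transition state. For the nitrogen it gives -0.07 e on N6 in the reactant and -0.27 e on N6 at the transition state. For the ring carbon it gives -0.16 e on C1 in the reactant and -0.06 e on C1 at the transition state.

Energies. The calculation gives a 68.6 kcal/mol barrier above the reactant. Between the two sides it gives a reaction energy of 9.6 kcal/mol. For the way back it gives a 59.1 kcal/mol reverse barrier above the product.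

Item by item, then. On the barrier: the blind forecast of 65.0 kcal/mol for the barrier came out 3.6 kcal/mol too low. On the forming bond: the blind forecast of 2.15 Å for C3-C1 at the transition state came out 0.22 Å too long. On the breaking bond: the forecast of 2.05 Å for C3-N6 came out 0.18 Å too long. On the position of the saddle point: the blind forecast that the transition state would be central holds: the transition state is central.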